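What sits on the reacting atoms, before anything is assumed? One partner is `C/[N+:4]([CH2-:6])=[CH:2]/C`. Here N4 carries a methyl group and stands between C6, a bare methylene end, and C2, which bears a methyl group and one hydrogen. The other partner is `c1ccc(C[C:9]#[CH:1])nc1`. Its C1 is the terminal alkyne carbon with its hydrogen, while C9 carries a methylene group linked to a pyridine ring. So each partner offers one carbon with a substituent and one without.

What has to be known next is which end meets which. Two pairings are possible, and two bonds form on each. On the substituted carbon at substituted carbon path, drawn as `C/[N+:4]([CH2-:6])=[CH:2]/C.c1ccc(C[C:9]#[CH:1])nc1>>C[N:4]1[CH2:6][CH:1]=[C:9](Cc2ccccn2)[C@@H:2]1C`, C2-C9 forms and C6-C1 forms. On the substituted carbon at unsubstituted carbon path, drawn as `C/[N+:4]([CH2-:6])=[CH:2]/C.c1ccc(C[C:9]#[CH:1])nc1>>C[N:4]1[CH2:6][C:9](Cc2ccccn2)=[CH:1][C@H:2]1C`, C2-C1 forms and C6-C9 forms. Either way a ring of five atoms results, holding N4, C2, C6, C1 and C9, with a double bond between C1 and C9.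

What could be foreseen from the drawings alone? The forecaster reasoned that joining C2 to C9 would bring both substituted carbons into one forming bond. It reasoned that joining C2 to C1 would place the substituents on separate forming bonds. The forecaster judged that this arrangement would be the less encumbered one. It argued that the methyl group would make C2 the more nucleophilic end, which is probably mistaken, since a methyl group on C2 tends to give that role to C6. It expected that the alkyl group on C9 would make C1 the more electrophilic carbon, which is probably also mistaken, since an alkyl group usually makes the terminal alkyne carbon the more nucleophilic one. From these premises it reasoned that overlap would be best with C2 on C1 and C6 on C9. The forecaster expected that the path forming C2-C1 and C6-C9 would have the lower barrier.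

Unless something else is named, barriers are counted from the separated molecules and given in electronic energy, in the gas phase, at ωB97M-V/def2-TZVP//B3LYP-D3(BJ)/def2-SVP.

Now the two barriers. The blind forecast that the substituted carbon at unsubstituted carbon path would have the lower barrier does not hold: the barrier in electronic energy above the separated molecules at ωB97M-V/def2-TZVP//B3LYP-D3(BJ)/def2-SVP in the gas phase on the substituted carbon at substituted carbon path, 1.1 kcal/mol, and that on the substituted carbon at unsubstituted carbon path, 1.5 kcal/mol, are about the same.

A careful reader will want the gap itself, stated as a single figure. The barrier in electronic energy above the separated molecules at ωB97M-V/def2-TZVP//B3LYP-D3(BJ)/def2-SVP in the gas phase of the substituted carbon at unsubstituted carbon path and that of the substituted carbon at substituted carbon path lie 0.4 kcal/mol apart, which counts as about the same. What may be concluded from a gap of that size? The substituted carbon at substituted carbon path and the substituted carbon at unsubstituted carbon path lie too close to name a winner.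

That leaves the transition states themselves, where the reacting atoms form a ring of five atoms on each path. Does one new bond run ahead of its partner there? Answering that takes a measure of bond change: the bond orders are of Wiberg's kind, in the IAO basis, at B3LYP-D3(BJ)/def2-SVP. Take the path that joins C2 to C9. Here C2-C9 has covered 20% of the way to its product bond order at the transition state of the substituted carbon at substituted carbon path. Its partner bond comes next: C6-C1 has covered 22% of the way to its product bond order. C6-C1 and C2-C9 are about equally far along at the transition state of the substituted carbon at substituted carbon path.

The same question goes to the path that joins C2 to C1. Here C2-C1 has covered 21% of the way to its product bond order at the transition state of the substituted carbon at unsubstituted carbon path. Its partner bond comes next: C6-C9 has covered 21% of the way to its product bond order. C6-C9 and C2-C1 are about equally far along at the transition state of the substituted carbon at unsubstituted carbon path.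

And where on the way from reactants to product do these saddle points stand? The transition state is early in both paths. Set side by side, the two paths are about the same in the mean share of their change in bond order that the two forming bonds have made and the synchronicity, all at the transition state.

The products deserve the same scrutiny. In `C[C@H]1C(Cc2ccccn2)=CCN1C` the carbon with the pyridylmethyl group is bonded to the carbon with the methyl group, whereas in `C[C@@H]1C=C(Cc2ccccn2)CN1C` it is bonded to the ring methylene. What does that difference amount to in energy? The reaction energy in electronic energy between the separate, relaxed molecules of the two sides at ωB97M-V/def2-TZVP//B3LYP-D3(BJ)/def2-SVP in the gas phase on the substituted carbon at substituted carbon path, -85.9 kcal/mol, and that on the substituted carbon at unsubstituted carbon path, -85.7 kcal/mol, are about the same.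

One last check concerns the method behind the geometries. The barrier in electronic energy above the separated molecules at B3LYP-D3(BJ)/def2-SVP in the gas phase on the substituted carbon at substituted carbon path, -2.2 kcal/mol, and that on the substituted carbon at unsubstituted carbon path, -1.3 kcal/mol, are about the same.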